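In `O=[c:5]1[nH][cH:1][cH:9][o:6]1` the reacting atoms are all members of the one ring that the molecule has. C5 is a carbonyl carbon that carries an exocyclic oxygen and sits between the ring nitrogen, which bears a hydrogen, and the ring oxygen O6. C1 is bonded to that same nitrogen and to C9, and C9 is bonded to O6; C1 and C9 each carry one hydrogen. The product `O=[C:5]1N[CH:1]1[CH:9]=[O:6]` keeps the nitrogen between C5 and C1, now joined in a new ring, and carries an aldehyde group on C1. Reading one structure against the other, C5-C1 forms and C5-O6 breaks, while C9-O6 rises to a double bond and C9-C1 drops to a single bond. At the saddle point the reacting atoms C5, C1, C9 and O6 form a ring of four atoms.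

How high is the barrier of such a ring contraction, what does the reaction energy come to, and how does each number respond when the functional and the basis set are exchanged? A convention is needed for what comes next: barriers are counted from the minimum at the reactant end of the path; unless something else is named they are given in electronic energy, in the gas phase, at B3LYP-D3(BJ)/def2-SVP. At the geometry's own level the calculation gives a barrier of 61.9 kcal/mol in electronic energy above the minimum at the reactant end of the path at B3LYP-D3(BJ)/def2-SVP in the gas phase. Beside it stands a reaction energy of 42.6 kcal/mol in electronic energy between the minima at the two ends of the path at B3LYP-D3(BJ)/def2-SVP in the gas phase.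

The other three levels enter as single points on these optimised structures. Beginning with the same functional and basis set, going from B3LYP-D3(BJ)/def2-SVP to B3LYP/def2-SVP//B3LYP-D3(BJ)/def2-SVP, in electronic energy in the gas phase, moves the barrier, counted from the minimum at the reactant end of the path, by 0.3 kcal/mol, which counts as about the same. The reaction energy there is obtained as a reaction energy of 42.5 kcal/mol in electronic energy between the minima at the two ends of the path at B3LYP/def2-SVP//B3LYP-D3(BJ)/def2-SVP in the gas phase. Turning to the second functional, going from B3LYP-D3(BJ)/def2-SVP to M06-2X/def2-TZVP//B3LYP-D3(BJ)/def2-SVP, in electronic energy in the gas phase, raises the barrier, counted from the minimum at the reactant end of the path, by 3.0 kcal/mol. The accompanying value for the two ends of the path is a reaction energy of 42.7 kcal/mol in electronic energy between the minima at the two ends of the path at M06-2X/def2-TZVP//B3LYP-D3(BJ)/def2-SVP in the gas phase. For the third functional, going from B3LYP-D3(BJ)/def2-SVP to ωB97M-V/def2-TZVP//B3LYP-D3(BJ)/def2-SVP, in electronic energy in the gas phase, raises the barrier, counted from the minimum at the reactant end of the path, by 1.1 kcal/mol. Its result for the two ends of the path is a reaction energy of 42.5 kcal/mol in electronic energy between the minima at the two ends of the path at ωB97M-V/def2-TZVP//B3LYP-D3(BJ)/def2-SVP in the gas phase. Set side by side, on the geometries optimised at B3LYP-D3(BJ)/def2-SVP, the saddle point's and those of the minima on both sides, the barrier in electronic energy above the minimum at the reactant end of the path in the gas phase comes to 62.1 kcal/mol at B3LYP/def2-SVP, 64.8 kcal/mol at M06-2X/def2-TZVP, 63.0 kcal/mol at ωB97M-V/def2-TZVP and 61.9 kcal/mol at B3LYP-D3(BJ)/def2-SVP.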